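We start from the bonds, with the step on the board: `C/[N:7]=[C:1](\C)[CH-:2][N+:9]#[C:8]c1ccoc1>>C[n:7]1[c:1](C)[cH:2][n:9][c:8]1-c1ccoc1`. One bond forms, C8-N7, and no bond breaks. As drawn, from left to right, this step is a ring closure of a C-imidoyl nitrile ylide to an imidazole. Around that new bond the drawing rearranges: C1-N7 drops to a single bond and C2-C1 rises to a double bond, while C8-N9 is drawn triple on the left and double in the imidazole on the right. What sits on the reacting atoms? C8 carries the furan ring, N7 and C1 each carry a methyl group, C2 carries a hydrogen and the formal negative charge, and N9 carries the formal positive charge. The imidazole ring of the product has five atoms.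

Now let us go to the top of the path. How long is C8-N7 there? The optimised structure has C8-N7 measuring 2.59 Å at the transition state, and the path ends with C8-N7 measuring 1.38 Å at the product end of the path. How much bonding does that distance carry? Here by bond order is meant the Wiberg bond order in the IAO basis, by charge the IAO charge, at B3LYP-D3(BJ)/def2-SVP. The new bond shows a C8-N7 bond order of 0.17 at the transition state, and C8-N7 stands at 9% of its change in bond order. The three bonds around it stand at a C2-C1 bond order of 1.16, a C8-N9 bond order of 2.02 and a C1-N7 bond order of 1.70. This is an early transition state.

Does charge pass between the two atoms that have to meet? For the nitrogen end we find -0.33 e on N7 at the reactant end of the path and -0.34 e on N7 at the transition state. For the carbon end we find 0.02 e on C8 at the reactant end of the path and 0.08 e on C8 at the transition state.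

How high is the climb to this point? From here on, energies are given in electronic energy at ωB97M-V/def2-TZVP//B3LYP-D3(BJ)/def2-SVP in the gas phase, unless something else is named, and a barrier is counted from the minimum at the reactant end of the path. The calculation gives a barrier of 1.2 kcal/mol in electronic energy above the minimum at the reactant end of the path at ωB97M-V/def2-TZVP//B3LYP-D3(BJ)/def2-SVP in the gas phase. And where does the step end? We arrive at a reaction energy of -67.9 kcal/mol in electronic energy between the minima at the two ends of the path at ωB97M-V/def2-TZVP//B3LYP-D3(BJ)/def2-SVP in the gas phase.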